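Look at the two structures with me, the way the forecaster did, with nothing else at hand. The forecaster's first thought was that an isopropyl group shifts from one nitrogen to its neighbour. The forecaster reasoned that the product carries separated formal charges while the reactant is neutral. It reasoned that nothing around the molecule could steady those charges, so the product should lie above the reactant in energy.

What can you read off the drawings yourself? The reactant is `C[N:2](/[N:7]=N/O)[CH:3](C)C` and the product is `[H]/[O+]=N/[N:7]([N-:2]C)[CH:3](C)C`. C3 is the carbon that bears two methyl groups. In the reactant it is bonded to N2, which also bears a methyl group and is bonded to N7. In the product it is bonded to N7, and N2 is drawn with a negative formal charge. Two bonds change: C3-N7 forms and C3-N2 breaks. N2 and N7 are bonded to each other on both sides, so at the saddle point the reacting atoms make a ring of three.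

How did the forecaster go on from there? The forecaster thought that the two methyl groups on the bridging carbon would support some positive character there. It reasoned that the receiving nitrogen would be a poor acceptor. The forecaster concluded that the cost of separating charge would be paid before the saddle point, so the barrier should be large. The forecaster pictured a transition state that would look like the product, and it expected the breaking bond to be stretched with the forming bond a little shorter than that.

Now the geometry. The calculation gives C3-N7 at 2.10 Å and C3-N2 at 2.30 Å at the transition state. How far has each bond changed there? A word on definitions comes before the answer: charges are IAO charges and bond orders are Wiberg bond orders in the IAO basis, at B3LYP-D3(BJ)/def2-SVP on the data set's geometries. On the forming bond, C3-N7 stands at 34% of its change in bond order at the transition state, and on the breaking bond, C3-N2 stands at 72% of its change in bond order. The calculation also gives a charge of 0.10 e on C3 and a charge of -0.26 e on N2.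

How high is the saddle point? You need the convention before any energy: energies are given in electronic energy at B3LYP-D3/TZVP in the gas phase, unless something else is named, and a barrier is counted from the reactant as the data set optimised it on its own. The energies are the RGD1 data set's own, at B3LYP-D3/TZVP; the set assigned the saddle point to this reaction with a trained classifier and reports no path followed from it at a DFT level; bond orders and charges are ours, at B3LYP-D3(BJ)/def2-SVP on the data set's geometries. With that said, the calculation gives a 66.2 kcal/mol barrier in electronic energy at B3LYP-D3/TZVP in the gas phase (above the reactant as the data set optimised it on its own). For the two sides of the step it gives a reaction energy in electronic energy at B3LYP-D3/TZVP in the gas phase (between the molecules of the two sides, each as the data set optimised it on its own) that comes to 16.2 kcal/mol. For the way back it gives a reverse barrier of 50.1 kcal/mol in electronic energy at B3LYP-D3/TZVP in the gas phase (above the product as the data set optimised it on its own).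

Now take the verdicts one at a time. On the barrier: the blind forecast of 45.0 kcal/mol for the barrier in electronic energy at B3LYP-D3/TZVP in the gas phase (above the reactant as the data set optimised it on its own) was 21.2 kcal/mol too low. On the forming bond: the blind forecast of 1.95 Å for C3-N7 at the transition state was 0.15 Å too short, which counts as a hit. On the breaking bond: the forecast of 2.05 Å for C3-N2 was 0.25 Å too short. On the look of the saddle point: the blind forecast that the transition state would be late does not hold: the transition state is central.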